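Read the reaction as drawn, `CO[C:2]1=[C:4](OC)[C@@H:3](C(F)F)[C:9]1=O>>CO[C:2](/[C:4](OC)=[CH:3]\C(F)F)=[C:9]=O`, for the groups on its reacting atoms. What does each of them carry? A methoxy group sits on C2 and a second methoxy group sits on C4, and a double bond joins these two carbons. C2 has C9 as its third neighbour, and C4 has C3. C3 carries one hydrogen and a difluoromethyl group, and it is a stereocentre as drawn. The two fluorine atoms stand on the carbon next to C3, beside one hydrogen of their own. C9 is the carbonyl carbon: it holds a double-bonded oxygen, and its other neighbours are C2 and C3.

What are the two molecules? The reactant, `COC1=C(OC)[C@@H](C(F)F)C1=O`, holds one ring of four carbon atoms, with a ketone group in the ring and both methoxy groups on its double bond. The product, `COC(=C=O)/C(=C\C(F)F)OC`, is an open chain with no ring at all. The two structures are isomers.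

The step drawn here, read from left to right, is an electrocyclic ring opening of a cyclobutenone to a vinylketene.

Which bonds change? C9-C3 breaks. This is the ring bond between the carbonyl carbon and the carbon that bears the difluoromethyl group, and it is the one connection between atoms that is lost. No new connection between atoms appears in the drawing. The other three changes are changes of bond order among the same four carbons. C9-C2 rises to a double bond, and C9 keeps its oxygen, so a ketene unit stands at that end of the chain. C4-C3 rises to a double bond. C2-C4 drops to a single bond.

Where do the groups stand in the product? C2 keeps its methoxy group and is now the ketene carbon joined to C4. C4 keeps its methoxy group and is now an alkene carbon. C3 keeps its hydrogen and its difluoromethyl group, and it is the other alkene carbon, no longer a stereocentre. As drawn, C2 and the difluoromethyl group stand cis across the double bond between C4 and C3. The chain therefore runs from the ketene oxygen through C9, C2, C4 and C3 to the difluoromethyl group.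

Energies are electronic, at B3LYP-D3(BJ)/def2-SVP in the gas phase, counted from the minimum at the reactant end of the path; how far a bond has come means the share made of its change in Wiberg bond order between the path's two ends. This step's barrier is 29.4 kcal/mol and its reaction energy +18.2 kcal/mol. The saddle point has C9-C3 at 2.34 Å (bond order 0.28).

The breaking bond has come 72% of its way at the saddle point; the 632 steps of its class computed alike show a median of 59%, eight of ten between 56% and 63%: this step lies over the upper end of that span. Halved at the median of their reaction energies, -1.5 kcal/mol, these steps show a median of 58% at the saddle points of the half with the lower reaction energies and of 60% in the other half: in this class the bonds have come less far at the saddle points of the steps with the lower reaction energies; this step is of the half with the higher reaction energies. Three classes, computed alike and ordered by their median reaction energies, each with that median and, behind it, the median of how far the bonds have come at its saddle points: 223 steps of the kind a 1,3-dipolar cycloaddition of a nitrone to an alkyne: -43.3 kcal/mol, 31%; 66 steps of the kind a transfer of two hydrogens from formic acid to a carbonyl group, drawn as one step: -17.7 kcal/mol, 42%; this step's own class, 632 steps: -1.5 kcal/mol, 59%. Eight of ten or more of the steps of this step's class keep within 4 points of its median; allow for as much on a next step of the class; less far the lower that next step's reaction energy.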